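`O=[C:1]1[CH2:3][C@@:8](c2ccccc2Cl)(C(F)(F)F)[O:7]1`

How high is the barrier of the step below, and how far does that number differ from one level of theory to the next?

The reactant has a four-membered lactone ring. C8 is a ring carbon with no hydrogen: it bears an ortho-chlorophenyl group and a trifluoromethyl group, and it is bonded to the ring oxygen O7 and to the methylene carbon C3. C1 is the carbonyl carbon of the ring, bonded to O7 and C3 and double-bonded to an oxygen outside the ring. C3 stands between C1 and C8 and carries two hydrogens.

The step as drawn is `O=[C:1]1[CH2:3][C@@:8](c2ccccc2Cl)(C(F)(F)F)[O:7]1>>O=[C:1]=[CH2:3].FC(F)(F)[C:8](c1ccccc1Cl)=[O:7]`. As drawn, from left to right, this step is a [2+2] cycloreversion of a beta-lactone to a ketene and a carbonyl compound. Read from left to right, C3-C8 breaks and O7-C1 breaks. C3-C1 rises to a double bond, and C8-O7 rises to a double bond. C1, C3 and the outer oxygen end up in the ketene, while C8 and O7 become the carbonyl group of the second product, which keeps the ortho-chlorophenyl group and the trifluoromethyl group.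

The saddle point and the minima on both sides were optimised at B3LYP-D3(BJ)/def2-SVP, and each other level is a single point on those geometries. Three questions are open. How high does the saddle point lie above the reactant? What does each other level do to that barrier? What energy separates the two sides of the reaction? For the energies, the level is B3LYP-D3(BJ)/def2-SVP in the gas phase and the energies are given in electronic energy, unless something else is named; a barrier is counted from the reactant at its lowest located minimum.

The shifts come first, one level at a time. In electronic energy in the gas phase, the change from B3LYP-D3(BJ)/def2-SVP to B3LYP/def2-SVP//B3LYP-D3(BJ)/def2-SVP raises the barrier, counted from the reactant at its lowest located minimum, by 1.1 kcal/mol. Next, in electronic energy in the gas phase, the change from B3LYP-D3(BJ)/def2-SVP to PBE0-D3(BJ)/def2-SVP//B3LYP-D3(BJ)/def2-SVP raises the barrier, counted from the reactant at its lowest located minimum, by 6.3 kcal/mol. Then, in electronic energy in the gas phase, the change from B3LYP-D3(BJ)/def2-SVP to M06-2X/def2-TZVP//B3LYP-D3(BJ)/def2-SVP raises the barrier, counted from the reactant at its lowest located minimum, by 5.3 kcal/mol.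

Now the barriers themselves, beginning with the level of the geometries. The step has a barrier of 56.6 kcal/mol in electronic energy above the reactant at its lowest located minimum at B3LYP-D3(BJ)/def2-SVP in the gas phase. The calculation then yields a barrier of 57.7 kcal/mol in electronic energy above the reactant at its lowest located minimum at B3LYP/def2-SVP//B3LYP-D3(BJ)/def2-SVP in the gas phase. The next single point gives the saddle point a barrier of 62.9 kcal/mol in electronic energy above the reactant at its lowest located minimum at PBE0-D3(BJ)/def2-SVP//B3LYP-D3(BJ)/def2-SVP in the gas phase. The remaining one gives it a barrier of 61.9 kcal/mol in electronic energy above the reactant at its lowest located minimum at M06-2X/def2-TZVP//B3LYP-D3(BJ)/def2-SVP in the gas phase.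

The two sides of the reaction come next, with the levels in the same order. The step carries a 36.7 kcal/mol reaction energy in electronic energy between the separate, relaxed molecules of the two sides at B3LYP-D3(BJ)/def2-SVP in the gas phase. The next entry is a 30.8 kcal/mol reaction energy in electronic energy between the separate, relaxed molecules of the two sides at B3LYP/def2-SVP//B3LYP-D3(BJ)/def2-SVP in the gas phase. Then comes a 45.1 kcal/mol reaction energy in electronic energy between the separate, relaxed molecules of the two sides at PBE0-D3(BJ)/def2-SVP//B3LYP-D3(BJ)/def2-SVP in the gas phase. The calculation closes with a 35.4 kcal/mol reaction energy in electronic energy between the separate, relaxed molecules of the two sides at M06-2X/def2-TZVP//B3LYP-D3(BJ)/def2-SVP in the gas phase.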